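Look at what sits on and next to the reacting atoms in `CC(=O)[CH:1]=[N+:5]=[N-:7].CC[C:3](C)=[CH2:9]>>CC[C@:3]1(C)[N:7]=[N:5][C@@H:1](C(C)=O)[CH2:9]1`. The step drawn here, read from left to right, is a 1,3-dipolar cycloaddition of a diazo compound to an alkene.

What do you see on the left? The diazo compound, `CC(=O)[CH:1]=[N+:5]=[N-:7]`, holds a chain of three reacting atoms: C1, N5 and N7. C1 carries one hydrogen and an acetyl group, so a ketone carbonyl stands right next to that carbon. N5, in the middle, bears a formal plus charge, and N7, at the end, bears a formal minus charge and carries no other group. And the alkene, `[CH2:9]=[C:3](C)CC`? Its double bond runs between C3 and C9. C9 is a bare methylene end with two hydrogens. C3 carries a methyl group and an ethyl group, and no hydrogen.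

Which atoms meet? You can read that off the labels. C1 meets the methylene end, and C1-C9 forms. N7 meets the substituted end of the alkene, and N7-C3 forms. That makes two new bonds, one carbon-carbon and one carbon-nitrogen. C1-N5 drops to a single bond, and C9-C3 drops to a single bond. At the saddle point the reacting atoms form a ring of five atoms, and the acetyl group's carbonyl is s-trans to the C1-N5 bond.

What is new on the right? The product, `CC[C@@:3]1(C)[CH2:9][C@H:1](C(C)=O)[N:5]=[N:7]1`, is a five-membered ring in which two neighbouring nitrogens are joined by a double bond, and the formal charges are gone. C1 now bears its hydrogen and acetyl group on a ring carbon, and C3 bears its methyl and ethyl groups on another.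

Electronic energies in the gas phase, barriers from the separated molecules; both levels on geometries from B3LYP-D3(BJ)/def2-SVP.

Between B3LYP-D3(BJ)/def2-SVP and ωB97M-V/def2-TZVP this step's barrier moves by +4.0 kcal/mol: from 16.1 kcal/mol to 20.1 kcal/mol.

In its class, 633 steps computed alike, the same change comes to +4.0 kcal/mol in the median and to between +3.2 kcal/mol and +5.8 kcal/mol in eight of ten: this step lies inside that span.

What to allow for on a next step of this class computed alike: 1.8 kcal/mol around the barrier at B3LYP-D3(BJ)/def2-SVP with the class's median added, as in eight of ten or more of these steps.

For this step the sum is 20.1 kcal/mol and the barrier at ωB97M-V/def2-TZVP 20.1 kcal/mol: 0.0 kcal/mol apart, within the allowance.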